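Today's question is which bonds have to be made and broken in `C[C:2]#[N+:3][CH2-:9].C/[CH:1]=[N:8]/C>>C[C:2]1=[N:3][CH2:9][N:8](C)[C@H:1]1C`. Two bonds form, C2-C1 and C9-N8. C1-N8, drawn double on the left, drops to a single bond. The step drawn here, read from left to right, is a 1,3-dipolar cycloaddition of a nitrile ylide to an imine.

Take the left-hand partner, `[CH2-:9][N+:3]#[C:2]C`. Read along its chain: C2 carries a methyl group and sits in a triple bond to N3, N3 bears the positive charge, and C9 is a methylene end with the negative charge. Now the other partner, `C/[CH:1]=[N:8]/C`. Here C1 and N8 each carry a methyl group, and the double bond joins them. The product, `C[C:2]1=[N:3][CH2:9][N:8](C)[C@H:1]1C`, holds a ring of five atoms. Walk round that ring from C2 and you meet N3, C9, N8 and C1 in turn. C2 keeps its methyl group and has a double bond to N3 in the ring, and C9 is now a plain methylene group between N3 and N8.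

What do you ask of the path, then? Two things, and each gets its answer where the path reaches it. Here is the convention for everything below: what follows is electronic energy at B3LYP-D3(BJ)/def2-SVP in the gas phase wherever nothing else is named, with each barrier counted from the complex of the two partners. Also, the bond orders are of Wiberg's kind, in the IAO basis.

Keep your eye on C2 and C1, and on C9 and N8, the atoms that end up bonded. In the calculation, at 24% of the stretch of the path in which the bonds change the electronic energy at B3LYP-D3(BJ)/def2-SVP in the gas phase is 8.7 kcal/mol above the complex of the two partners, with C2-C1 at 2.50 Å (bond order 0.14), C9-N8 at 2.57 Å (0.11). Where does the transition state lie? The transition state lies at 41% of the stretch of the path in which the bonds change. And how high does it stand? The calculation finds a barrier in electronic energy above the complex of the two partners at B3LYP-D3(BJ)/def2-SVP in the gas phase that comes to 10.6 kcal/mol. Beside it stands a barrier in electronic energy above the complex of the two partners at ωB97M-V/def2-TZVP//B3LYP-D3(BJ)/def2-SVP in the gas phase that comes to 11.4 kcal/mol.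

How far have C2-C1 and C9-N8 come at that transition state? At the transition state, C2-C1 and C9-N8 are about equally far along. The two forming bonds have made 26% of their change in bond order at the transition state, on average: by that measure (under 40% early, over 60% late) it is early; where it lies on the way, in per cent of the stretch, is another measure.

Do C2-C1 and C9-N8 change together, or one after the other? Along the path C2-C1 and C9-N8 change together. The path runs in one stage. Each bond has its own midpoint: C2-C1 reaches half of its change at 57% of the stretch of the path in which the bonds change, and C9-N8 reaches half of its change at 59% of that stretch.

Now look again at C2-C1 and C9-N8, the two bonds that close the ring. On the computed path, at 76% of the stretch of the path in which the bonds change the electronic energy at B3LYP-D3(BJ)/def2-SVP in the gas phase is 11.7 kcal/mol below the complex of the two partners, with C2-C1 at 1.94 Å (bond order 0.74), C9-N8 at 1.86 Å (0.76). The point at 76% of that stretch is not the path's end: its energy stands 44.3 kcal/mol above the minimum at the product end of the path. For the whole step the calculation gives a reaction energy of -56.0 kcal/mol in electronic energy between the minima at the two ends of the path at B3LYP-D3(BJ)/def2-SVP in the gas phase. B3LYP-D3(BJ)/def2-SVP puts this step's reaction energy too high: on the same geometries ωB97M-V/def2-TZVP gives -63.1 kcal/mol.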